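What number is "the barrier" of the step `CO[C:4](=O)[C@@:1]1(C)[CH:6]=[CH:9][CH:8]=[C:5]1C1CC1>>CO[C:4](=O)[C@@H:6]1[C:1](C)=[C:5](C2CC2)[CH:8]=[CH:9]1`, and how does that number depend on the level of theory and on the continuum medium placed around the molecule?

The bond to be made is C4-C6 and the bond to be broken is C4-C1. C4 is the carbonyl carbon of the methyl ester group. On the left it stands on C1, the ring carbon that also carries the methyl group. On the right it stands on C6, the neighbouring ring carbon, which carries a hydrogen as well. The carbon ring of the reactant has five members. Its atoms C1, C6, C9, C8 and C5 stay joined in one ring on the right. The double bonds of the ring shift with the group: C6-C9 drops to a single bond, C8-C5 drops to a single bond, C1-C5 rises to a double bond and C9-C8 rises to a double bond. C1 keeps the methyl group and C5 keeps the cyclopropyl group.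

The step drawn here, read from left to right, is a [1,5]-sigmatropic shift of an acyl group around a cyclopentadiene ring.

Several questions stand open. How high does the saddle point lie above the reactant? How much does that height move when the same structures are taken to other levels? Does a continuum medium move it? And where does the step end, relative to where it began?

For all that comes next, unless something else is named, barriers are counted from the reactant at its lowest located minimum and given in electronic energy, in the gas phase, at ωB97M-V/def2-TZVP//B3LYP-D3(BJ)/def2-SVP. This step has a barrier that comes to 31.4 kcal/mol above the reactant at its lowest located minimum, in electronic energy at ωB97M-V/def2-TZVP//B3LYP-D3(BJ)/def2-SVP in the gas phase.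

That is one number for one saddle point. The structures can stay as they are while the energy method is exchanged. Turning to the level of theory, with the saddle point and the minima on both sides kept as optimised at B3LYP-D3(BJ)/def2-SVP, the barrier in electronic energy above the reactant at its lowest located minimum in the gas phase comes to 29.4 kcal/mol at B3LYP-D3(BJ)/def2-SVP, 27.9 kcal/mol at PBE0-D3(BJ)/def2-TZVP, 30.9 kcal/mol at ωB97X-D/def2-TZVP and 31.4 kcal/mol at ωB97M-V/def2-TZVP.

How large is the shift from the level of the geometry itself? On one side, with B3LYP-D3(BJ)/def2-SVP as the reference, PBE0-D3(BJ)/def2-TZVP//B3LYP-D3(BJ)/def2-SVP gives a barrier, counted from the reactant at its lowest located minimum, that is 1.5 kcal/mol lower, in electronic energy in the gas phase. On the other, with B3LYP-D3(BJ)/def2-SVP as the reference, ωB97X-D/def2-TZVP//B3LYP-D3(BJ)/def2-SVP gives a barrier, counted from the reactant at its lowest located minimum, that is 1.5 kcal/mol higher, in electronic energy in the gas phase.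

Last comes the medium, taken in two continuum models. In the first pair of cases, going from the gas phase to a conductor-like polarizable continuum model of acetonitrile at B3LYP-D3(BJ)/def2-SVP, in electronic energy, moves the barrier, counted from the reactant at its lowest located minimum, by 0.0 kcal/mol: the two values count as about the same, and going from the gas phase to a conductor-like polarizable continuum model of toluene at B3LYP-D3(BJ)/def2-SVP, in electronic energy, moves the barrier, counted from the reactant at its lowest located minimum, by 0.0 kcal/mol: the two values count as about the same. In the second pair, going from the gas phase to the SMD (solvation model based on density) continuum model of acetonitrile at B3LYP-D3(BJ)/def2-SVP, in electronic energy, moves the barrier, counted from the reactant at its lowest located minimum, by 0.3 kcal/mol: the two values count as about the same, and going from the gas phase to the SMD (solvation model based on density) continuum model of toluene at B3LYP-D3(BJ)/def2-SVP, in electronic energy, moves the barrier, counted from the reactant at its lowest located minimum, by 0.3 kcal/mol: the two values count as about the same.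

Where does the step lead? The path has a reaction energy of -2.3 kcal/mol between the minima at the two ends of the path, in electronic energy at B3LYP-D3(BJ)/def2-SVP in the gas phase. The step has a reaction energy of -1.9 kcal/mol between the minima at the two ends of the path, in electronic energy at ωB97M-V/def2-TZVP//B3LYP-D3(BJ)/def2-SVP in the gas phase.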